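Which bonds have to be made and broken in `C[C:1]#[N+:3][CH2-:6].C[C:4]#[C:7]c1cccnc1>>C[C:1]1=[N:3][CH2:6][C:4](C)=[C:7]1c1cccnc1`?

The step drawn here, read from left to right, is a 1,3-dipolar cycloaddition of a nitrile ylide to an alkyne.

Two bonds have to be made, C1-C7 and C6-C4, and none is broken outright. On the left stand two separate molecules. The nitrile ylide is a chain of three atoms, C1, N3 and C6. C1 carries a methyl group and is joined to N3 by a triple bond, N3 bears a formal positive charge, and C6 is a methylene end with a formal negative charge. The alkyne has a triple bond between C4 and C7. C4 carries a methyl group, and C7 carries a pyridine ring, attached through the ring carbon meta to the ring nitrogen. On the right stands one neutral molecule with a five-membered ring, which runs C1, N3, C6, C4, C7 and back to C1. Its ring has two double bonds, one between C1 and N3 and one between C4 and C7. C6 is a methylene carbon between N3 and C4, and the formal charges of the ylide are gone.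

The geometries come from B3LYP-D3(BJ)/def2-SVP and stay the same at both levels; the energies are electronic, in the gas phase; by reaction energy is meant the difference between the separate, relaxed molecules of the two sides.

At M06-2X/def2-TZVP this step's reaction energy is -89.2 kcal/mol; at ωB97M-V/def2-TZVP it is -94.9 kcal/mol: a shift of -5.7 kcal/mol.

Among the 296 steps counted for this class, the median shift is -4.8 kcal/mol, with eight of ten between -5.7 kcal/mol and -4.2 kcal/mol; this step, one of those counted, lies at the lower end of that span.

As to a further step of the class, its reaction energy at M06-2X/def2-TZVP less 4.8 kcal/mol stands for the one at ωB97M-V/def2-TZVP, usually to within 0.9 kcal/mol (how far that span reaches from its median); the margin tells how well the one level can stand in for the other in this class, not how accurate either is.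

Worked on this step, -89.2 kcal/mol less 4.8 kcal/mol makes -94.0 kcal/mol, against -94.9 kcal/mol at ωB97M-V/def2-TZVP, 0.9 kcal/mol away, inside the margin.

How often such an estimate holds was counted on some computed cases of the class; for further cases it may hold less often.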